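The ring in which the bonds change appears in this reaction: `CC(=O)O[C:6]([CH:1]=[CH2:8])=[CH2:3].O=C[C:2](F)=[CH2:4]>>CC(=O)O[C:6]1=[CH:1][CH2:8][C@:2](F)(C=O)[CH2:4][CH2:3]1`. At the transition state the reacting atoms C8, C1, C6, C3, C4 and C2 form a ring of six atoms, exo with the formyl group as reference group, and s-cis.

Which bonds change along that ring? Two bonds form, C8-C2 and C3-C4. C1-C6 rises to a double bond. C8-C1 drops to a single bond, C6-C3 drops to a single bond, and C2-C4 drops to a single bond. In the drawn product C6 carries the acetoxy group, and C2 carries fluorine and the formyl group. The step drawn here, read from left to right, is a Diels-Alder reaction.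

How high is the barrier of this one saddle point? From here on, energies are given in electronic energy at ωB97M-V/def2-TZVP//B3LYP-D3(BJ)/def2-SVP in the gas phase and a barrier is counted from the separated molecules, unless something else is named. The step has a barrier of 16.1 kcal/mol at ωB97M-V/def2-TZVP//B3LYP-D3(BJ)/def2-SVP in the gas phase, in electronic energy, above the separated molecules.

What becomes of that number when the bare electronic energy gives way to other kinds of energy? Zero-point energy comes in with a barrier of 17.6 kcal/mol at ωB97M-V/def2-TZVP//B3LYP-D3(BJ)/def2-SVP in the gas phase, in electronic energy with zero-point energy, above the separated molecules. Enthalpy brings a barrier of 17.0 kcal/mol at ωB97M-V/def2-TZVP//B3LYP-D3(BJ)/def2-SVP in the gas phase, in enthalpy, above the separated molecules. Free energy brings a barrier of 31.1 kcal/mol at ωB97M-V/def2-TZVP//B3LYP-D3(BJ)/def2-SVP in the gas phase, in free energy (harmonic, 1 atm), above the separated molecules. The treatment of the low modes brings a barrier of 31.5 kcal/mol at ωB97M-V/def2-TZVP//B3LYP-D3(BJ)/def2-SVP in the gas phase, in free energy (low modes after Grimme, 1 atm), above the separated molecules.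

What does the choice of standard state do? For a dissolved species, the standard state of a free energy is a fixed reference concentration, the one at which its free energy is quoted. On that footing the step has a barrier of 29.2 kcal/mol at ωB97M-V/def2-TZVP//B3LYP-D3(BJ)/def2-SVP in the gas phase, in free energy (harmonic, 1 M), above the separated molecules. The low-mode treatment on the same footing brings a barrier of 29.6 kcal/mol at ωB97M-V/def2-TZVP//B3LYP-D3(BJ)/def2-SVP in the gas phase, in free energy (low modes after Grimme, 1 M), above the separated molecules.

What do other levels give on the same geometries? In the calculation, one set of structures, the saddle point and the minima on both sides as optimised at B3LYP-D3(BJ)/def2-SVP, gives a barrier in electronic energy above the separated molecules in the gas phase of 8.5 kcal/mol at B3LYP-D3(BJ)/def2-SVP, 6.9 kcal/mol at PBE0-D3(BJ)/def2-SVP, 16.0 kcal/mol at ωB97X-D/def2-TZVP and 16.1 kcal/mol at ωB97M-V/def2-TZVP. Taken one at a time, from B3LYP-D3(BJ)/def2-SVP to PBE0-D3(BJ)/def2-SVP//B3LYP-D3(BJ)/def2-SVP the barrier, counted from the separated molecules, falls by 1.6 kcal/mol; both barriers are in electronic energy in the gas phase. Next, from B3LYP-D3(BJ)/def2-SVP to ωB97X-D/def2-TZVP//B3LYP-D3(BJ)/def2-SVP the barrier, counted from the separated molecules, rises by 7.5 kcal/mol; both barriers are in electronic energy in the gas phase.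

What does a continuum around the molecules do to the barrier? Four shifts answer this. First, at B3LYP-D3(BJ)/def2-SVP, in electronic energy, a conductor-like polarizable continuum model of toluene in place of the gas phase moves the barrier, counted from the separated molecules, by 0.4 kcal/mol: the two values count as about the same. Second, at B3LYP-D3(BJ)/def2-SVP, in electronic energy, the SMD (solvation model based on density) continuum model of toluene in place of the gas phase moves the barrier, counted from the separated molecules, by 0.9 kcal/mol: the two values count as about the same. Third, at B3LYP-D3(BJ)/def2-SVP, in electronic energy, a conductor-like polarizable continuum model of acetonitrile in place of the gas phase moves the barrier, counted from the separated molecules, by 0.7 kcal/mol: the two values count as about the same. Fourth, at B3LYP-D3(BJ)/def2-SVP, in electronic energy, the SMD (solvation model based on density) continuum model of acetonitrile in place of the gas phase lowers the barrier, counted from the separated molecules, by 1.6 kcal/mol.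

Where does the step lead? The step has a reaction energy of -43.1 kcal/mol at ωB97M-V/def2-TZVP//B3LYP-D3(BJ)/def2-SVP in the gas phase, in electronic energy, between the minima at the two ends of the path. The path ends with a reaction energy of -37.5 kcal/mol at B3LYP-D3(BJ)/def2-SVP in the gas phase, in electronic energy, between the minima at the two ends of the path.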